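`N#C[C@@H:9]([CH3:7])[CH2:1][OH:4]`

A cyano group sits on C9, which also bears one hydrogen and the carbons C7 and C1, in the reaction as drawn: `N#C[C@@H:9]([CH3:7])[CH2:1][OH:4]>>N#C[CH:9]=[CH2:7].[O:4]=[CH2:1].[H][H]`. A hydrogen-hydrogen bond forms, a carbon-carbon bond breaks, a carbon-hydrogen bond breaks, a hydrogen-oxygen bond breaks, a carbon-carbon single bond becomes a double bond and a carbon-oxygen single bond becomes a double bond: this pattern the step shares with the other members of its class, steps that start from one molecule, all from two public data sets, all recomputed alike. In the steps of one class the same bonds change and the same ones share an atom; the members have at most 8 non-hydrogen atoms. The reactant `[CH3:7][C@H:9](C#N)[CH2:1][OH:4]` is a saturated nitrile in which C9, a stereocentre as drawn, links the methyl carbon C7 to the methylene carbon C1. C1 carries the hydroxyl group, whose oxygen O4 is bonded to H4, and H7 is one of the three hydrogens on C7. The C9-C1 bond breaks, which parts the carbon bearing the cyano group from the carbon bearing the oxygen. The C7-H7 bond breaks and the O4-H4 bond breaks, and the two hydrogens they release are joined in the new H7-H4 bond. At the saddle point the reacting atoms form a ring of six atoms: H7, C7, C9, C1, O4 and H4. Three molecules result from the one. In acrylonitrile, `[CH2:7]=[CH:9]C#N`, C7-C9 rises to a double bond, with two hydrogens on C7 and one hydrogen and the cyano group on C9. In formaldehyde, `[CH2:1]=[O:4]`, C1-O4 rises to a double bond, with two hydrogens on C1. The third molecule is dihydrogen, `[H][H]`. Barriers from the minimum at the reactant end of the path, in electronic energy, in the gas phase, on geometries optimised at B3LYP-D3(BJ)/def2-SVP. At B3LYP/def2-SVP this step's barrier is 82.0 kcal/mol, at B3LYP-D3(BJ)/def2-SVP 80.6 kcal/mol: a move by -1.4 kcal/mol. Its class, 42 steps computed alike, has a median of -1.5 kcal/mol for that change, with eight of ten from -1.9 kcal/mol to -1.1 kcal/mol: this step lies inside that span. What carries over to a next step computed alike is the barrier at B3LYP/def2-SVP plus the class's median, with an allowance of 0.4 kcal/mol, as an estimate of the barrier at B3LYP-D3(BJ)/def2-SVP: eight of ten or more of the counted steps lay inside. Taken as it is, this step's barrier at B3LYP/def2-SVP misses the one at B3LYP-D3(BJ)/def2-SVP by 1.4 kcal/mol; with the median added the sum reads 80.5 kcal/mol and misses by 0.1 kcal/mol: within the allowance. This step belongs to the 42 steps counted. With the geometries unchanged, a better level, ωB97M-V/def2-TZVP, gives this step a barrier of 90.8 kcal/mol.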